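Which groups sit on or next to the reacting atoms of `O=c1o[cH:2][cH:7][cH:4][cH:8]1.O=C/[CH:5]=[CH:6]/C(F)(F)F>>O=C[C@@H:5]1[C@@H:8]2C(=O)O[C@@H:2]([CH:7]=[CH:4]2)[C@H:6]1C(F)(F)F`?

The step drawn here, read from left to right, is a Diels-Alder reaction of a 2-pyrone with an alkene.

What does the pyrone `O=c1[cH:8][cH:4][cH:7][cH:2]o1` bring to the step? Its six-membered ring holds one oxygen, one carbonyl carbon bonded to that oxygen, and four carbons that each carry a hydrogen. C2 is bonded to the ring oxygen, and C8 is bonded to the carbonyl carbon. C7 and C4 lie between them, with C7 bonded to C2 and C4 bonded to C8.

What does the alkene `O=C/[CH:5]=[CH:6]/C(F)(F)F` bring? C5 carries a hydrogen and an aldehyde group; C6 carries a hydrogen and a trifluoromethyl group. The drawing places these two groups on opposite sides of the double bond C5-C6.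

Which bonds are new? Two bonds form: C8-C5 and C2-C6. The first joins the carbon bonded to the ring carbonyl to the carbon with the aldehyde group. The second joins the carbon bonded to the ring oxygen to the carbon with the trifluoromethyl group.

What becomes of the double bonds of the two reactants? C5-C6 drops to a single bond. C8-C4 drops to a single bond. C7-C2 drops to a single bond. C4-C7 rises to a double bond.

What does the product `O=C[C@H:5]1[C@H:6](C(F)(F)F)[C@@H:2]2[CH:7]=[CH:4][C@H:8]1C(=O)O2` look like? C8 and C2 are joined by three bridges of two atoms each: C4 and C7, C5 and C6, and the carbonyl carbon and the ring oxygen. C2, C5, C6 and C8 each carry one hydrogen and are drawn with a defined configuration.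

Electronic energies in the gas phase are used throughout; reaction energies are differences between the separate, relaxed molecules of the two sides; both levels are run on one set of geometries, from B3LYP-D3(BJ)/def2-SVP.

At B3LYP-D3(BJ)/def2-SVP this step's reaction energy is -26.3 kcal/mol; at ωB97M-V/def2-TZVP it is -30.4 kcal/mol; the shift is -4.1 kcal/mol.

For this class (317 counted steps), the shift has its median at -5.2 kcal/mol; -6.4 kcal/mol to -4.2 kcal/mol holds eight of ten; this step, one of those counted, lies over that span.

As to a further step of the class, take 5.2 kcal/mol off its reaction energy at B3LYP-D3(BJ)/def2-SVP to estimate the one at ωB97M-V/def2-TZVP, usually to within 1.2 kcal/mol (how far that span reaches from its median); it is the shift's spread that the margin measures: how near either level comes to the true value is another matter.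

For this step the rule yields -26.3 kcal/mol less 5.2 kcal/mol, that is -31.5 kcal/mol; the calculation at ωB97M-V/def2-TZVP has -30.4 kcal/mol, a gap of 1.1 kcal/mol, inside the margin; a step beyond the span's end nearer the median can still lie inside the margin, which is the span's longer side.

How often such an estimate holds was counted on some computed cases of the class; for further cases it may hold less often.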